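`N#Cc1cccc([C:6]2=[CH:4][CH2:2][CH2:9]2)c1>>N#Cc1cccc([C:6]([CH:4]=[CH2:2])=[CH2:9])c1`

`CC(C)(C)O[C:6]1=[CH:4][CH2:2][CH2:9]1>>CC(C)(C)O[C:6]([CH:4]=[CH2:2])=[CH2:9]`

The two reactions drawn here belong to one class: read from left to right, each is an electrocyclic ring opening of a cyclobutene.

One thing differs between the two drawings: the group on C6, a 3-cyanophenyl ring in the 3-cyanophenyl member and a tert-butoxy group in the tert-butoxy member. The rest of each starting material is the same four-membered carbon ring: C6 is double-bonded to C4, C4 is joined to C2, C2 to C9, and C9 back to C6. C4 carries one hydrogen, and C2 and C9 are methylene carbons. In both reactions the C2-C9 bond breaks and the ring opens. No new bond forms between atoms that were apart. C4-C6 drops to a single bond, while C2-C4 and C6-C9 each rise to a double bond. The changed group sits directly on C6, a reacting atom, and C6 is the neighbour of C9, one end of the breaking bond. In the 3-cyanophenyl member, C6 is bonded to a carbon of the benzene ring, and the cyano group stands further off, at the meta position of that ring. In the tert-butoxy member, C6 is bonded to oxygen, and that oxygen carries the tert-butyl group. Each product is an open-chain diene that keeps its group on C6, with methylene ends at C2 and C9.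

Which barrier is the lower is said only for gaps over 1.0 kcal/mol; one set of geometries, from the gas phase, serves both media; either member's barrier starts from the reactant at its lowest located minimum; the kind of energy and the level stay the same throughout: electronic energy, at B3LYP-D3(BJ)/def2-SVP. The 3-cyanophenyl member comes to a barrier of 35.4 kcal/mol in the gas phase, the tert-butoxy member to one of 36.9 kcal/mol; between the two lies a gap of 1.5 kcal/mol, the 3-cyanophenyl member being the lower. The barriers in a conductor-like polarizable continuum model of toluene are 35.4 kcal/mol for the 3-cyanophenyl member and 36.8 kcal/mol for the tert-butoxy member; between the two lies a gap of 1.4 kcal/mol, the 3-cyanophenyl member being the lower. Between the gas phase and the conductor-like model of toluene the two barriers move by 0.0 kcal/mol (the 3-cyanophenyl member) and -0.1 kcal/mol (the tert-butoxy member); with its sign, as the tert-butoxy member's barrier less the 3-cyanophenyl member's, the gap reads +1.5 kcal/mol and then +1.4 kcal/mol: a move of 0.1 kcal/mol. Among 177 counted pairs that 120 reactions of the class form, the same change of medium moves a barrier by 0.1 kcal/mol in the median and a pair's gap by 0.1 kcal/mol, sizes without sign; eight of ten gaps move by 0.2 kcal/mol or less; 110 of the pairs have a gap that is called in the gas phase: in the conductor-like model of toluene the order is kept in 108 of these, turned round in none and too close to call in 2; this pair is one of those counted. When a further pair of the class is taken up, take the gap in the gas phase as the estimate of the gap in the conductor-like model of toluene, usually to within 0.2 kcal/mol; a barrier's own median move, 0.1 kcal/mol, does not exceed a gap's 0.1 kcal/mol; none of these numbers says how accurate the continuum model is. The gap of this pair moves by 0.1 kcal/mol, which lies within the 0.2 kcal/mol that covers eight cases of ten; the order of the two holds, with the 3-cyanophenyl member the lower in the gas phase as in the conductor-like model of toluene.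

How often such an estimate holds was counted on some computed cases of the class; for further cases it may hold less often.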